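Two bonds have to be broken in `N#C[C:3]1=[C:5](C#N)[C@H:11]2[CH2:1][CH2:6][C@@H:4]1[CH:8]=[C:9]2C(=O)C(F)(F)F>>N#C[c:3]1[c:5](C#N)[cH:11][c:9](C(=O)C(F)(F)F)[cH:8][cH:4]1.[CH2:1]=[CH2:6]`, C11-C1 and C4-C6, and no bond has to be made between atoms that are not already joined. The step drawn here, read from left to right, is a retro-Diels-Alder loss of an alkene from a bicyclooctadiene to an arene.

The reactant has two bridgehead carbons, C11 and C4, each bearing one hydrogen, and three two-carbon bridges link them. The saturated bridge consists of two methylene groups, C1 on C11 and C6 on C4. The second bridge is the double bond C5-C3, with C5 attached to C11 and C3 attached to C4; each of these two carbons carries a cyano group. The third bridge is the double bond C8-C9, with C9 attached to C11 and C8 attached to C4. C9 carries the trifluoroacetyl group, and C8 carries one hydrogen. The two unsaturated bridges and the two bridgeheads make up a ring of six carbons: C11, C5, C3, C4, C8 and C9.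

The saturated bridge leaves that ring when C11-C1 and C4-C6 break, and C6-C1 rises to a double bond. In the ring, C11-C5, C11-C9, C3-C4 and C4-C8 gain double-bond character. C5-C3 and C8-C9, drawn double in the reactant, become ring bonds of the arene. The products are ethene and a new benzene ring, which bears cyano groups on the neighbouring carbons C3 and C5, the trifluoroacetyl group on C9, and one hydrogen each on C4, C8 and C11. The trifluoroacetyl group stands para to the cyano group on C3 and meta to the one on C5.

B3LYP-D3(BJ)/def2-SVP, gas phase, for energies, geometries and harmonic frequencies alike; in this class one molecule passes through the saddle point, and both barriers count from the reactant at its lowest located minimum. Vibrations keep half a quantum each even at absolute zero: the zero-point energy; its change on the way to the saddle point goes into the barrier. This reaction's barrier: 30.9 kcal/mol in electronic energy, 27.9 kcal/mol with zero-point energy; the correction is -3.0 kcal/mol. Over 113 counted reactions of the class: a median of -2.7 kcal/mol, -3.0 kcal/mol to -2.5 kcal/mol for four in five. A margin of 0.3 kcal/mol around the electronic barrier less 2.7 kcal/mol took in at least four in five of these reactions: keep it for a further reaction. 30.9 kcal/mol less 2.7 kcal/mol leaves 28.2 kcal/mol; computed: 27.9 kcal/mol; the gap, 0.3 kcal/mol, lies inside the margin.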